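`CO[C:1]1=[C:5](C)[CH2:3][CH:2]=[CH:6][CH2:11]1>>CO[c:1]1[c:5](C)[cH:3][cH:2][cH:6][cH:11]1.[H][H]`

`CCC[C:1]1=[C:5](C)[CH2:3][CH:2]=[CH:6][CH2:11]1>>CCC[c:1]1[c:5](C)[cH:3][cH:2][cH:6][cH:11]1.[H][H]`

The pair shown is made of two reactions of a single class: each time, from left to right as drawn, a loss of dihydrogen from a cyclohexa-1,4-diene to an arene.

One change separates the two structures: the group on C1 is methoxy in the methoxy member and propyl in the propyl member. Each left-hand side is a single molecule, a six-membered ring with C5-C1 and C6-C2 drawn double. C3 and C11 are its ring methylene carbons, with H3 on C3 and H11 on C11. Each right-hand side is two molecules: the arene and dihydrogen.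

The same bonds change in both members. H3-H11 forms, and H3-C3 and C11-H11 break, which leaves one hydrogen each on C3 and C11. C3-C5, C3-C2, C1-C11 and C11-C6, drawn single on the left, gain double-bond character on the right. C5-C1 and C6-C2 are arene ring bonds on the right.

Now the place of the group. C1 carries the group and has no bond to H3 or H11 on either side. C1 is bonded to C11, so the group stands next to a carbon whose bond to hydrogen breaks. C3 is further off, with C5 between it and C1. On the right-hand side, the group stands on C1 of the arene, between C11 and C5.

The four reaction energies are electronic energies, computed for the gas phase; either member's reaction energy is a difference between the separate, relaxed molecules of the two sides: right-hand side less left-hand side; lower means further towards the negative; at 1.0 kcal/mol or less apart, two reaction energies are too close to call; the structures of reactants and products were optimised once, at B3LYP-D3(BJ)/def2-SVP, and both levels use them.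

At M06-2X/def2-TZVP, -2.2 kcal/mol is computed as the reaction energy of the methoxy member, -0.6 kcal/mol as that of the propyl member, so that the methoxy member lies 1.6 kcal/mol lower.

Taken at ωB97M-V/def2-TZVP, the reaction energy is -0.7 kcal/mol in the methoxy member's case and 0.7 kcal/mol in the propyl member's: the methoxy member is lower in reaction energy by 1.4 kcal/mol.

The propyl member's reaction energy less the methoxy member's equals the energy of an exchange on paper, in which the propyl member's reaction runs forwards and the methoxy member's backwards.

As the level changes, the methoxy member's reaction energy shifts by +1.5 kcal/mol, the propyl member's by +1.3 kcal/mol; with its sign, the difference is +1.6 kcal/mol before and +1.4 kcal/mol after the change, 0.2 kcal/mol apart.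

For this class the count runs over 107 pairs, which draw on 71 reactions: this change of level shifts a reaction energy by 1.5 kcal/mol and the difference within a pair by 0.1 kcal/mol, median sizes; in eight pairs out of ten the difference changes by at most 0.2 kcal/mol; 45 pairs can be ranked at M06-2X/def2-TZVP, and at ωB97M-V/def2-TZVP the ranking is unchanged in 43, reversed in none and lost, as too close, in 2; the pairs counted for the class include this pair.

For a pair of the class that was not counted, take the difference as it stands at M06-2X/def2-TZVP and use that value at ωB97M-V/def2-TZVP: eight pairs out of ten stay within 0.2 kcal/mol; of the 45 ranked pairs the ranking survives in 43; a difference changes by 0.1 kcal/mol in the median, a reaction energy on its own shifts by 1.5 kcal/mol: at least twice as much; the counts compare one setting with the other and give no verdict on either level.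

Carried over unchanged, this pair's difference would be off by 0.2 kcal/mol, within the 0.2 kcal/mol allowed; at M06-2X/def2-TZVP as at ωB97M-V/def2-TZVP, the lower reaction energy belongs to the methoxy member.

How often such an estimate holds was counted on some computed cases of the class; for further cases it may hold less often.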